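`c1ccc([N+:2](=[CH2:8])[O-:3])cc1.C/[CH:4]=[CH:9]/C`

Look first at what sits on the reacting atoms. N2 carries a phenyl ring, the oxygen O3 with its formal negative charge, and the methylene carbon C8, while the alkene carbons C4 and C9 each carry one methyl group. Here is the step: `c1ccc([N+:2](=[CH2:8])[O-:3])cc1.C/[CH:4]=[CH:9]/C>>C[C@H:4]1[CH2:8][N:2](c2ccccc2)[O:3][C@@H:9]1C`. The step drawn here, read from left to right, is a 1,3-dipolar cycloaddition of a nitrone to an alkene. What must change? Two bonds form, C8-C4 and O3-C9, and the product has a five-membered ring. C8-N2 drops to a single bond, and C4-C9 drops to a single bond.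

What height should you expect from these groups? The forecaster reasoned that the phenyl group would stabilise the nitrone and raise the barrier. It thought the two methyl groups would give a poor frontier-orbital match with the nitrone. The forecaster expected those methyl groups to get in the way of both forming bonds. And the energy of the whole step? The forecaster reasoned that two new single bonds and a five-membered ring should release energy. It expected the lost conjugation between nitrone and phenyl ring to trim that gain.

Now to the numbers. Unless the sentence names something else, read every energy as electronic energy at ωB97M-V/def2-TZVP on geometries from B3LYP-D3(BJ)/def2-SVP in the gas phase and every barrier as measured from the separated molecules. For this saddle point, the calculation gives a 9.7 kcal/mol barrier at ωB97M-V/def2-TZVP//B3LYP-D3(BJ)/def2-SVP in the gas phase, in electronic energy, above the separated molecules. The blind forecast of 18.0 kcal/mol for the barrier in electronic energy above the separated molecules at ωB97M-V/def2-TZVP//B3LYP-D3(BJ)/def2-SVP in the gas phase proved 8.3 kcal/mol too high.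

Is that the only number you could call the barrier? Take the vibrations next. Zero-point energy is the vibrational energy that a molecule keeps even in its lowest state. With that term, you arrive at an 11.2 kcal/mol barrier at ωB97M-V/def2-TZVP//B3LYP-D3(BJ)/def2-SVP in the gas phase, in electronic energy with zero-point energy, above the separated molecules. The next rung is a 10.6 kcal/mol barrier at ωB97M-V/def2-TZVP//B3LYP-D3(BJ)/def2-SVP in the gas phase, in enthalpy, above the separated molecules. Then comes a 23.4 kcal/mol barrier at ωB97M-V/def2-TZVP//B3LYP-D3(BJ)/def2-SVP in the gas phase, in free energy (harmonic, 1 atm), above the separated molecules. What about the low modes? Here you meet a 24.1 kcal/mol barrier at ωB97M-V/def2-TZVP//B3LYP-D3(BJ)/def2-SVP in the gas phase, in free energy (low modes after Grimme, 1 atm), above the separated molecules. And the standard state? The calculation offers a 21.5 kcal/mol barrier at ωB97M-V/def2-TZVP//B3LYP-D3(BJ)/def2-SVP in the gas phase, in free energy (harmonic, 1 M), above the separated molecules, alongside a 22.2 kcal/mol barrier at ωB97M-V/def2-TZVP//B3LYP-D3(BJ)/def2-SVP in the gas phase, in free energy (low modes after Grimme, 1 M), above the separated molecules.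

Now keep the geometries and change the method. On the geometries optimised at B3LYP-D3(BJ)/def2-SVP, the saddle point's and those of the minima on both sides, the barrier in electronic energy above the separated molecules in the gas phase comes to 3.8 kcal/mol at B3LYP-D3(BJ)/def2-SVP, 2.9 kcal/mol at PBE0-D3(BJ)/def2-SVP, 9.3 kcal/mol at ωB97X-D/6-311+G(d,p), 6.7 kcal/mol at ωB97X-D/def2-SVP and 9.7 kcal/mol at ωB97M-V/def2-TZVP. How far does each stand from the level of the geometries? Take them in turn. From B3LYP-D3(BJ)/def2-SVP to PBE0-D3(BJ)/def2-SVP//B3LYP-D3(BJ)/def2-SVP the barrier, counted from the separated molecules, moves by 0.9 kcal/mol: the two values count as about the same; both barriers are in electronic energy in the gas phase. Next, from B3LYP-D3(BJ)/def2-SVP to ωB97X-D/def2-SVP//B3LYP-D3(BJ)/def2-SVP the barrier, counted from the separated molecules, rises by 2.9 kcal/mol; both barriers are in electronic energy in the gas phase. Finally, from B3LYP-D3(BJ)/def2-SVP to ωB97X-D/6-311+G(d,p)//B3LYP-D3(BJ)/def2-SVP the barrier, counted from the separated molecules, rises by 5.5 kcal/mol; both barriers are in electronic energy in the gas phase.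

Where does the step lead? The step has a reaction energy of -40.0 kcal/mol at ωB97M-V/def2-TZVP//B3LYP-D3(BJ)/def2-SVP in the gas phase, in electronic energy, between the separate, relaxed molecules of the two sides. The blind forecast of -30.0 kcal/mol for the reaction energy in electronic energy between the separate, relaxed molecules of the two sides at ωB97M-V/def2-TZVP//B3LYP-D3(BJ)/def2-SVP in the gas phase proved 10.0 kcal/mol too high. The path shows a reaction energy of -34.6 kcal/mol at ωB97M-V/def2-TZVP//B3LYP-D3(BJ)/def2-SVP in the gas phase, in electronic energy, between the minima at the two ends of the path. The calculation also yields a reaction energy of -29.8 kcal/mol at B3LYP-D3(BJ)/def2-SVP in the gas phase, in electronic energy, between the minima at the two ends of the path.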